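Here is the step as drawn, with its reacting atoms labelled: `Brc1ccc([C:7](=[O:6])/[CH:2]=[CH:8]\[O:1][SiH3:3])cc1>>Brc1ccc(/[C:7]([O:6][SiH3:3])=[CH:2]/[CH:8]=[O:1])cc1`. What sits on those atoms? Start at C7. It is a carbonyl carbon, double-bonded to O6, and it bears a phenyl ring with a bromine para to the point of attachment. Its third neighbour is C2, a carbon with one hydrogen. C2 is double-bonded to C8, which also bears one hydrogen and is single-bonded to O1. And what is on O1? The silyl group: Si3, a silicon with three hydrogens and no carbon on it. Those are all the substituents on the chain: the ring on C7, and a hydrogen each on C2 and C8.

The step drawn here, read from left to right, is a 1,5-shift of a silyl group between the two oxygens of a silyl enol ether of a 1,3-dicarbonyl compound.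

What changes, then? Take the silicon. O6-Si3 forms and O1-Si3 breaks, in the same step. What happens to the chain between the two oxygens? Go along it atom by atom. C7-C2 rises to a double bond. C8-O1 rises to a double bond. O6-C7 drops to a single bond. C2-C8 drops to a single bond.

Now read the right-hand side, `[O:1]=[CH:8]/[CH:2]=[C:7](\[O:6][SiH3:3])c1ccc(Br)cc1`. O6 is now a single-bonded oxygen bearing Si3, and it stands on C7, the carbon that bears the bromophenyl ring. C8, with its hydrogen, is now an aldehyde carbon, and O1 is its carbonyl oxygen. You can see that the two ends of the chain have traded roles: the ketone end of the reactant is the silyl enol ether end of the product, and the silyl enol ether end of the reactant is the aldehyde end of the product. What stays put? The carbon chain stays intact, the ring stays on C7, and the hydrogens stay on C2 and C8. None of the bonds that change touches the ring or its bromine.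

Energies are electronic, at B3LYP-D3(BJ)/def2-SVP in the gas phase, counted from the minimum at the reactant end of the path; how far a bond has come means the share made of its change in Wiberg bond order between the path's two ends. The step has a barrier of 5.5 kcal/mol and a reaction energy of +0.9 kcal/mol. At the saddle point O6-Si3 measures 1.91 Å (bond order 0.47) and O1-Si3 measures 1.90 Å (bond order 0.48). The 31 steps of its class, computed alike, have a median of 50% for how far the two forming and breaking bonds have come at the saddle point, and eight of ten lie between 49% and 50%; here it is 50% on the mean: this step lies at the upper edge of that span, within a point of its end. Of these steps the half with a reaction energy of +0.7 kcal/mol or under has its saddle points at a median of 49%, the other half at 50%: within a point of each other: in this class the two halves do not part; this step is of the more uphill half. Taken class by class, 159 classes computed alike: the classes' saddle points lie at a median of 26% in the third with the most downhill median reaction energies (-108.0 kcal/mol to -34.6 kcal/mol), 39% in the middle third, 51% in the third at the uphill end (-9.5 kcal/mol to +38.3 kcal/mol); this step's class, at +0.7 kcal/mol, belongs to the last third; for related steps textbooks know this direction, the more downhill the earlier the saddle point, as the Hammond postulate. A next step of this step's class has one point to allow for around the class's median: eight of ten or more of its steps keep within that.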